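`C=[C:8]=[CH:4][C:5](=C)[C:2](C)(C)[CH3:7]`

A tert-butyl group sits on C5 of the reactant, with C2 as its central carbon and C7 as one of its three methyl carbons, and the same C5 carries a terminal methylene group: `C=[C:8]=[CH:4][C:5](=C)[C:2](C)(C)[CH3:7]>>C[C:2](C)=[CH2:7].C=[CH:8][CH:4]=[C:5]=C`. This step is classed by the bonds that change in it: a carbon-hydrogen bond forms, a carbon-carbon bond breaks, a carbon-hydrogen bond breaks, two carbon-carbon single bonds become double bonds and a carbon-carbon double bond becomes a single bond; the other members are steps that start from one molecule, taken from two public data sets and computed anew, that share this pattern. The class takes in which changing bonds share an atom and leaves out all else in a structure; in size the members go up to 10 non-hydrogen atoms. The reactant is an allene with nine carbon atoms. C8 is the central carbon of the allene unit, with a methylene end on one side and C4 on the other. C4 bears one hydrogen and is bonded to C5, and one single bond separates the allene unit from the double bond at C5. C2 bears two methyl groups besides C7, and C7 bears H7 and two further hydrogens. At the saddle point the reacting atoms H7, C7, C2, C5, C4 and C8 form a ring of six atoms. The C7-H7 bond breaks, C2-C5 breaks, and the C8-H7 bond forms, which splits the reactant into two molecules. In isobutene, C2-C7 rises to a double bond, and C7 is now a methylene end. In the vinylallene, C5-C4 rises to a double bond, C4-C8 drops to a single bond, and C8 now bears the former H7. The geometries come from B3LYP-D3(BJ)/def2-SVP; the barriers, electronic energies in the gas phase, count from the minimum at the reactant end of the path. This step's barrier reads 72.7 kcal/mol at M06-2X/def2-TZVP and 73.7 kcal/mol at ωB97M-V/def2-TZVP, a move by +1.0 kcal/mol. Among the 50 steps of its class computed alike the median move is +1.3 kcal/mol; between -0.1 kcal/mol and +2.0 kcal/mol lie eight of ten: this step lies inside that span. A median move of +1.3 kcal/mol is less than the scatter around it: the allowance counts for more than the median; what carries over to a next step computed alike is the barrier at M06-2X/def2-TZVP plus the class's median, with an allowance of 1.4 kcal/mol, as an estimate of the barrier at ωB97M-V/def2-TZVP: of the steps counted, eight of ten or more bear that out. This step itself: 72.7 kcal/mol at M06-2X/def2-TZVP against 73.7 kcal/mol at ωB97M-V/def2-TZVP, 1.0 kcal/mol apart; with the median added 74.0 kcal/mol, 0.3 kcal/mol apart: within the allowance. This step belongs to the 50 steps counted.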